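`C[B:7](C)[O:5][CH:1]=[CH2:2].CC(=O)OC[CH:9]=[O:3]`

C2-C9, B7-O3 and O5-B7 are the bonds at stake in the step `C[B:7](C)[O:5][CH:1]=[CH2:2].CC(=O)OC[CH:9]=[O:3]>>CC(=O)OC[C@@H:9]([CH2:2][CH:1]=[O:5])[O:3][B:7](C)C`: which of them are made, which are broken, and what is each molecule on the two sides?

The step drawn here, read from left to right, is an aldol addition of a boron enolate to an aldehyde over a ring of six in which boron passes from the enolate's oxygen to the aldehyde's.

The left side holds two molecules. `[CH2:2]=[CH:1][O:5][B:7](C)C` is the boron enolate: in its vinyl group C1 is bonded to O5 and C2 is a methylene end, and O5 is bonded to B7, which carries two methyl groups. `CC(=O)OC[CH:9]=[O:3]` is the aldehyde: C9 is its carbonyl carbon, double-bonded to O3, and it bears one hydrogen and a methylene group whose oxygen belongs to an acetate ester. The right side holds one molecule, `C[B:7](C)[O:3][C@H:9]([CH2:2][CH:1]=[O:5])COC(C)=O`. C2-C9 is a new carbon-carbon bond and B7-O3 is a new boron-oxygen bond, while O5-B7 is lost. C1-O5 rises to a double bond, and C1 is the carbon of the aldehyde group of the product. C2-C1 drops to a single bond, and C2 is now a methylene group that links C1 to C9. O3-C9 drops to a single bond, and O3 now links C9 to B7. C9 carries four different groups in the product, and the drawing gives it one definite configuration.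

The level is B3LYP-D3(BJ)/def2-SVP in the gas phase, for geometries and harmonic frequencies too; for both reaction energies the reactant side's energy is taken off the product side's: a difference between the separate, relaxed molecules of the two sides; throughout this class two molecules become one; free energies are for ideal gases at 298.15 K, each species at 1 atm; the entropy term of a correction is minus that temperature times the change of entropy, so a loss of entropy gives it a plus sign. For this step the calculation gives a reaction energy of -31.4 kcal/mol in electronic energy and of -14.2 kcal/mol in free energy: its correction is +17.2 kcal/mol. The entropy term, taken alone, is +14.1 kcal/mol: joining two molecules into one turns translation and rotation into vibration; zero-point energy and thermal enthalpy make up the other +3.1 kcal/mol of the correction. Class aside, over 30,148 computed steps in which two molecules become one, none larger than 28 non-hydrogen atoms, the corrections have +18.1 kcal/mol as their median, and four in five of them lie from +16.0 kcal/mol to +19.8 kcal/mol; a step of an unknown class can go by the rule by the count of molecules: add 18.1 kcal/mol to its electronic reaction energy, with a margin of 2.1 kcal/mol. The margin is too narrow for some kinds of joining, though, whose correction is only about 15 kcal/mol. Narrowed to this class (70 counted steps) the median correction is +16.3 kcal/mol and four in five fall between +15.0 kcal/mol and +16.9 kcal/mol; this step lies over that range. The class's rule gives a further step's reaction energy in free energy as its electronic reaction energy plus 16.3 kcal/mol, and its margin is 1.3 kcal/mol (how far that range reaches from its median: at least four in five of the counted steps stay within that margin); both margins are on the correction between the two kinds of energy, neither on the level's own error. For this step the estimate by the count of molecules is -13.3 kcal/mol, the computed value -14.2 kcal/mol: 0.9 kcal/mol away, inside the count's margin of 2.1 kcal/mol. Worked with the class's median, -31.4 kcal/mol plus 16.3 kcal/mol comes to -15.1 kcal/mol, which lies 0.9 kcal/mol from the computed -14.2 kcal/mol, inside the class's margin of 1.3 kcal/mol; of the two rules neither lands nearer; since the class's margin is the longer side of the class's range, a step beyond the end nearer the median can still lie inside that margin.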